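On seeing the structures, the forecaster thought of a single concerted move in which two hydrogens would pass from one molecule to the two carbons of the other. Let us name the players: partner A is `NC(=O)[CH:6](N)[OH:5]`, which bears H6, O5, C6 and H5, and partner B is `[CH2:9]=[CH2:1]`, which bears C1 and C9.

Now read the drawing with me. C6 carries an amino group, an amide group, O5 and H6, and O5 carries H5. What has to happen? H6 moves to C9 and H5 moves to C1, so C9-H6 and C1-H5 form while H6-C6 and H5-O5 break. C6-O5 rises to a double bond, and C1-C9 drops to a single bond. At the transition state the reacting atoms make a ring of six atoms.

What would you make of the two hydrogens? The forecaster reasoned that H5 would leave O5 as a proton. It reasoned that H6 would leave C6 with hydride-like character. The forecaster argued that the amino group on C6 and the oxygen lone pairs should make C6 a good hydride donor.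

And the height of the barrier? The forecaster judged that breaking both bonds to hydrogen at once should be costly with the alkene pi bond disrupted in the same move. It thought the amino group would lower that cost only moderately. The forecaster inferred a figure for the barrier from these thoughts.

What about the shape at the top? The forecaster expected the transfer of H6 to be the more advanced of the two. It pictured H5 as only partly detached from O5. The forecaster guessed a length for C9-H6 and a length for H5-O5 from that picture. The forecaster concluded that the structure as a whole would lie roughly midway between reactants and products.

Now you can open the calculation. Its saddle point carries a single imaginary frequency of 1489i cm-1. Which frontier orbitals face each other across the narrower gap? The gap from the HOMO of partner A to the LUMO of partner B at B3LYP-D3(BJ)/def2-SVP, 6.8 eV, is smaller than the gap from the HOMO of partner B to the LUMO of partner A at B3LYP-D3(BJ)/def2-SVP, 8.0 eV.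

Before any energy, you need the ground rules: the level is M06-2X/def2-TZVP//B3LYP-D3(BJ)/def2-SVP in the gas phase and the energies are given in electronic energy, unless something else is named; a barrier is counted from the separated molecules. What does it cost to bend the two partners into the saddle-point shape, and what comes back? The 42.0 kcal/mol of electronic energy to distort partner A, the 11.5 kcal/mol of electronic energy to distort partner B and the electronic interaction energy of -28.5 kcal/mol between them add up to the barrier of 25.0 kcal/mol in electronic energy above the separated molecules at B3LYP-D3(BJ)/def2-SVP in the gas phase. Compare the two bending costs: the electronic distortion energy of partner B at B3LYP-D3(BJ)/def2-SVP in the gas phase, 11.5 kcal/mol, is smaller than that of partner A, 42.0 kcal/mol. And the height of the saddle point itself? The calculation arrives at a 33.8 kcal/mol barrier in electronic energy above the separated molecules at M06-2X/def2-TZVP//B3LYP-D3(BJ)/def2-SVP in the gas phase. The blind forecast of 38.0 kcal/mol for the barrier in electronic energy above the separated molecules at M06-2X/def2-TZVP//B3LYP-D3(BJ)/def2-SVP in the gas phase came out 4.2 kcal/mol too high.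

Turn to the geometry, beginning with the new bond at C9. This bond ends at a C9-H6 distance of 1.10 Å at the product end of the path, and the optimised structure has a C9-H6 distance of 1.38 Å at the transition state. The forecast of 1.50 Å for C9-H6 came out 0.12 Å too long.

Next, look at the hydroxyl end of partner A. This bond starts from an H5-O5 distance of 0.97 Å at the reactant end of the path, and the saddle point has an H5-O5 distance of 1.14 Å at the transition state. The forecast of 1.25 Å for H5-O5 came out 0.11 Å too long.

For the other two transfer bonds, you find a C1-H5 distance of 1.47 Å and an H6-C6 distance of 1.32 Å.

Distances are one measure, and you also want a second one. By bond order is meant the Wiberg bond order in the IAO basis, at B3LYP-D3(BJ)/def2-SVP. How far have the bonds come? The two forming bonds stand at a C9-H6 bond order of 0.43 at the transition state and a C1-H5 bond order of 0.34. The two breaking bonds stand at an H6-C6 bond order of 0.49 and an H5-O5 bond order of 0.53. The heavy-atom framework shows a C6-O5 bond order of 1.19 and a C1-C9 bond order of 1.41. On average the four forming and breaking bonds stand at 40% of their change in bond order. That brings you to the look of the saddle point as a whole: the blind forecast that the transition state would be central holds: the transition state is central.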